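Step to keep in mind: `C[CH2:1][C:3](=O)[NH:2]C(O)O>>O=[C:3]=[N:2]C(O)O.C[CH3:1]`. Reading the drawing, the reactant `C[CH2:1][C:3](=O)[NH:2]C(O)O` is a secondary amide. C3 is the carbonyl carbon: it has its oxygen on a double bond, and its two other neighbours are C1 and N2. C1 is a methylene carbon that carries a methyl group, making it the near end of an ethyl group on C3. N2 carries H2 and one further carbon, and that carbon bears two hydroxyl groups and one hydrogen. The reactant has no ring. What is called its class here: steps of two public data sets, computed anew, whose bonds form, break and change in order between the same elements and in the same pattern as this one's.

One molecule goes in and two come out. Two bonds break on the reactant: N2-H2 and C1-C3. One bond forms: C1-H2. So H2 leaves the nitrogen and ends up on the carbon that is parting from C3. In the same step, N2-C3 rises to a double bond. At the saddle point the reacting atoms C1, C3, N2 and H2 form a ring of four atoms. The carbonyl oxygen, the methyl group and the carbon with the two hydroxyl groups stay attached as drawn, and none of their own bonds is among the changing ones. New in the products: C3 now has just two neighbours, N2 and its oxygen, with a double bond to each, which makes `O=[C:3]=[N:2]C(O)O` an isocyanate. N2 bears no hydrogen there. C1 now bears three hydrogens and the methyl group, which makes `CC` ethane.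

On geometries from B3LYP-D3(BJ)/def2-SVP throughout: electronic energies in the gas phase, with barriers from the minimum at the reactant end of the path. Between B3LYP/def2-SVP and B3LYP-D3(BJ)/def2-SVP this step's barrier moves by +0.1 kcal/mol: from 88.2 kcal/mol to 88.3 kcal/mol. Eight of ten of the 175 steps of its class computed alike show a move between -0.5 kcal/mol and +0.6 kcal/mol, with a median of 0.0 kcal/mol: this step lies inside that span. A small median move, 0.0 kcal/mol: what counts on a next step of this class computed alike is the allowance, 0.6 kcal/mol around the barrier at B3LYP/def2-SVP with the median added: it held in eight of ten or more of these steps. For this step the sum is 88.2 kcal/mol and the barrier at B3LYP-D3(BJ)/def2-SVP 88.3 kcal/mol: 0.1 kcal/mol apart, within the allowance; with nothing added the two barriers lie 0.1 kcal/mol apart; this step is itself among the 175 steps counted.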